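`[CH2:3]=[O+:8][O-:4].CC(=O)N(C)[C:5](C)=[CH2:9]`

C3-C5 and O4-C9 are the new bonds to be made in `[CH2:3]=[O+:8][O-:4].CC(=O)N(C)[C:5](C)=[CH2:9]>>CC(=O)N(C)[C@@:5]1(C)[CH2:3][O:8][O:4][CH2:9]1`. As drawn, from left to right, this step is a 1,3-dipolar cycloaddition of a carbonyl oxide to an alkene. Two molecules stand on the left side. The carbonyl oxide is `[CH2:3]=[O+:8][O-:4]`: its carbon, C3, is a methylene carbon double-bonded to O8, O8 carries the formal positive charge, and the terminal oxygen O4 carries the formal negative charge. The alkene is `[CH2:9]=[C:5](C)N(C)C(C)=O`, with its double bond between C5 and C9. C5 bears a methyl group and an amide nitrogen, and that nitrogen carries a methyl group and an acetyl group of its own. C9 is an unsubstituted methylene end. One molecule stands on the right side, `CC(=O)N(C)[C:5]1(C)[CH2:3][O:8][O:4][CH2:9]1`, with a five-membered ring of three carbon atoms and two adjacent oxygen atoms. The new bond C3-C5 joins the carbon end of the dipole to the substituted carbon of the alkene. The new bond O4-C9 joins the terminal oxygen to the methylene end. As drawn, no bond is lost outright: C3-O8 drops to a single bond, and C5-C9 drops to a single bond. The formal charges on O8 and O4 are gone on the product side. C5 carries no hydrogen on either side of the step, whereas C3 and C9 each carry two.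

Both reaction energies are differences between the separate, relaxed molecules of the two sides, product side less reactant side; a single level serves throughout, B3LYP-D3(BJ)/def2-SVP in the gas phase, for geometries and harmonic frequencies too; in this class two molecules become one; 298.15 K, every species an ideal gas at 1 atm. This step's reaction energy: -62.4 kcal/mol in electronic energy, -43.0 kcal/mol in free energy; the correction is +19.4 kcal/mol. Two molecules end as one, so free motion has turned into vibration: the entropy term alone comes to +15.3 kcal/mol; the rest of the correction, +4.1 kcal/mol, is zero-point energy and thermal enthalpy. Across all classes, over 22,021 computed steps in which two molecules become one (none larger than 28 non-hydrogen atoms), around a median of +18.1 kcal/mol, four in five of the corrections lie from +16.1 kcal/mol to +19.7 kcal/mol; without a class to go by, the estimate is the electronic reaction energy plus 18.1 kcal/mol, give or take 2.0 kcal/mol. The margin is too narrow for some kinds of joining, though, whose correction is only about 15 kcal/mol. Within the class, over 241 counted steps, the correction has its median at +17.9 kcal/mol; +17.2 kcal/mol to +18.6 kcal/mol holds four of five; the step told here stands over that range. The class's rule gives a further step's reaction energy in free energy as its electronic reaction energy plus 17.9 kcal/mol, give or take 0.7 kcal/mol (how far that range reaches from its median); what the margin covers is the correction's spread, not the error of a reaction energy. Worked on this step, the rule by the count of molecules gives -44.3 kcal/mol; computed: -43.0 kcal/mol; 1.3 kcal/mol apart, inside the count's margin of 2.0 kcal/mol. With the class known, -62.4 kcal/mol plus 17.9 kcal/mol comes to -44.5 kcal/mol, which leaves 1.5 kcal/mol to the computed -43.0 kcal/mol, outside the class's margin of 0.7 kcal/mol; here the coarser rule comes nearer.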